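A: The forecaster could see the structures, the bonds that change, the level, the medium and what was asked. It could see no number of the calculation.

B: Then show me what it had in front of it.

A: The reaction as drawn: `CO[C@:6](c1c(/C=C2/c3cc([N+]([O-])=O)ccc3NC2=O)cn[nH]1)([O-:10])[NH2+:3]CCC.[nH:4]1cccc[c:9]1=[O:5]>>C(CC)[NH:3][C@:6](c1c(/C=C2/c3cc(ccc3NC2=O)[N+](=O)[O-])cn[nH]1)(OC)[OH:10].c1c[n:4][c:9](cc1)[OH:5]`

B: What kind of step is that?

A: What happens here is a proton relay through 2-pyridone that turns a zwitterionic tetrahedral adduct into the neutral one.

B: Read the structures for me.

A: In the substrate, N3 carries the positive charge and two hydrogens, H3 among them. O10 sits on C6 and carries the negative charge, and N3 is bonded to C6 as well. The pyridone holds H4 on N4, and O5 is the oxygen on C9. O10-H4 and H3-O5 form, while N3-H3 and N4-H4 break. In the products, O10 bears the former H4 and O5 bears the former H3.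

B: How did the forecaster reason from those drawings?

A: The forecaster reasoned that the charges on N3 and O10 would be very costly, so that their collapse should release a great deal of energy. It expected O10 to be an extremely strong base towards H4. The forecaster thought the aryl and pyrazole groups would soften O10 a little, but it judged that too slight to change the picture.

B: Would the two protons go as one?

A: The forecaster reasoned that H4 would shift with almost no resistance, well before H3. It expected O5 to grow more basic as the pyridone gave up H4. The forecaster concluded that the transfer of H3 from N3 to O5 should set the position of the saddle point.

B: And the height of the barrier?

A: The forecaster argued that a strongly downhill step should have an early transition state. It concluded that the barrier should be small, with a slight stretch of N3-H3 among the main costs.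

B: What did that mean for the two bonds at H3?

A: The forecaster expected N3-H3 to stay close to its usual length at the transition state. It expected H3-O5 to remain clearly the longer of the two, with H3 moving in a reactant-like transfer.

B: Now the calculation. What stands behind its numbers?

A: The source of both energies and geometries is the neural network potential OrbMol v2. On the energies, numbers mean gas-phase electronic energy, measured from the minimum on the reactant side, if nothing else is said; in that minimum the molecules form one complex. One initial conformer underlies the barrier.

B: How high is the climb?

A: The calculation returns a barrier of 5.2 kcal/mol. The blind forecast of 2.5 kcal/mol for the barrier ended up 2.7 kcal/mol too low.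

B: And the two sides set against each other?

A: The computed figure is a reaction energy that comes to -3.8 kcal/mol between the path's two minima, the products staying together as one complex.

B: Turn to the bonds.

A: For these, Wiberg bond orders are those of GFN2-xTB.

B: What does the saddle point show for the proton H4?

A: It has O10-H4 with a bond order of 0.51 at the transition state and N4-H4 with a bond order of 0.35. The matching distances are O10-H4 at 1.14 Å at the transition state and N4-H4 at 1.36 Å at the transition state. In the reactant the computation yields an N4-H4 distance of 1.05 Å at the reactant end, and in the product it has O10-H4 measuring 0.99 Å at the end of the path.

B: What about the bonds among the heavier atoms?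

A: The saddle point has C6-O10 with a bond order of 1.11 at the saddle point, C6-N3 with a bond order of 0.83 and O5-C9 with a bond order of 1.37.

B: That leaves the proton H3. What are its bond orders?

A: The transition state has N3-H3 with a bond order of 0.69 and H3-O5 with a bond order of 0.20.

B: And the length on the nitrogen side?

A: In the reactant the structure has N3-H3 measuring 1.04 Å at the path's start. The saddle point has an N3-H3 length of 1.11 Å at the saddle point. The forecast of 1.15 Å for N3-H3 was 0.04 Å too long.

B: And on the oxygen side?

A: In the product the structure has an H3-O5 distance of 0.99 Å at the path's end. The saddle point has H3-O5 at 1.48 Å in the transition state. The forecast of 1.38 Å for H3-O5 came out 0.10 Å too short. The potential approximates ωB97M-V in def2-TZVPD. A fit to DFT on related steps lowered the energy of the saddle point by three tenths of a kcal/mol.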